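Which bonds have to be made and broken in the step `C[C@@H:7]([CH:9]=O)[CH:8](O)[OH:4]>>C/[CH:7]=[CH:8]\O.O=[CH:9][OH:4]`? C9-O4 forms, C7-C9 breaks and C8-O4 breaks. A carbon-oxygen bond forms, a carbon-carbon bond breaks, a carbon-oxygen bond breaks and a carbon-carbon single bond becomes a double bond: this step and the other members of its class, steps that start from one molecule, taken from two public data sets and computed anew, share this pattern of bonds. For the class it counts which bonds change and which of them share an atom, nothing else in the molecule; no member has more than 10 non-hydrogen atoms.

What is the starting molecule? It is `C[C@@H:7]([CH:9]=O)[CH:8](O)[OH:4]`, an open chain through C9, C7 and C8 with one stereocentre, C7. That carbon bears a methyl group and a hydrogen beside its two chain neighbours. C9 is the carbon of an aldehyde group. C8 bears a hydrogen and two hydroxyl groups, and the oxygen of one of them is O4.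

Where does each reacting atom go? O4 is bonded to C8 in the reactant and to C9 in the products, and the aldehyde carbon is parted from the chain. At the saddle point the reacting atoms C7, C8, O4 and C9 form a ring of four atoms.

What is new in the products? There are two molecules. C8-C7 rises to a double bond in the enol `C/[CH:7]=[CH:8]\O`, where C7 bears the methyl group, C8 the remaining hydroxyl group, and the drawing places these two on the same side. C9 now bears O4 as a hydroxyl group beside its doubly bonded oxygen, in formic acid, `O=CO`.

Both barriers are electronic energies in the gas phase, counted from the minimum at the reactant end of the path, on geometries from B3LYP-D3(BJ)/def2-SVP.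

This step's barrier reads 52.1 kcal/mol at B3LYP/def2-SVP and 52.0 kcal/mol at B3LYP-D3(BJ)/def2-SVP, a move by -0.1 kcal/mol. In its class, 343 steps computed alike, the same change comes to -0.1 kcal/mol in the median and to between -0.8 kcal/mol and +0.4 kcal/mol in eight of ten: this step lies inside that span. A small median move, -0.1 kcal/mol: the allowance is what to mind; for a next step of this class computed alike, add the class's median to its barrier at B3LYP/def2-SVP and allow 0.7 kcal/mol either way for the barrier at B3LYP-D3(BJ)/def2-SVP: it held in eight of ten or more of these steps. This step's own barriers, 52.1 kcal/mol at B3LYP/def2-SVP and 52.0 kcal/mol at B3LYP-D3(BJ)/def2-SVP, differ by 0.1 kcal/mol; the class's median added gives a sum of 52.0 kcal/mol, 0.0 kcal/mol away: within the allowance. This step belongs to the 343 steps counted.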